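In `CCC[C:4]#[N+:3][S-:5].COC[CH:7]=[CH2:2]>>CCC[C:4]1=[N:3][S:5][C@H:7](COC)[CH2:2]1`, the bonds to be made are C4-C2 and S5-C7, and the two that give up part of their bonding are C4-N3 and C2-C7. The step drawn here, read from left to right, is a 1,3-dipolar cycloaddition of a nitrile sulfide to an alkene. The nitrile sulfide `CCC[C:4]#[N+:3][S-:5]` is a chain of C4, N3 and S5. C4 carries a propyl group and is triple-bonded to N3, which bears the formal plus charge, and S5 at the end of the chain bears the formal minus charge. The alkene `[CH2:2]=[CH:7]COC` has two different ends: C2 is a bare methylene end, while C7 has one hydrogen and a methoxymethyl group. C4 takes up C2 and S5 takes up C7. C2-C7 drops to a single bond, and C4-N3 goes from triple to double as drawn. Both formal charges are gone in the product `CCC[C:4]1=[N:3][S:5][C@H:7](COC)[CH2:2]1`, a five-membered ring in which nitrogen and sulfur stand side by side. C7 is a stereocentre there, drawn as one configuration. The structures are the gas-phase ones throughout, and a solvent model is laid on them in single-point calculations; barriers are heights above the separated molecules; barriers are told in electronic energy, at B3LYP-D3(BJ)/def2-SVP. This step's barrier is 4.1 kcal/mol in the gas phase and 7.4 kcal/mol in a conductor-like polarizable continuum model of acetonitrile, a shift of +3.3 kcal/mol with the change of medium. In the class as counted, 570 steps, the shifts centre on a median of +2.6 kcal/mol, with eight of ten inside +1.7 kcal/mol to +4.4 kcal/mol; this step belongs to those counted and lies within that span. With a further step of the class in view, to get the barrier in the conductor-like model of acetonitrile, add 2.6 kcal/mol to the one in the gas phase; the margin that goes with the estimate is 1.8 kcal/mol, the farthest that the span runs from its median; the margin takes up the spread of the shift: how near a continuum model comes to a real solvent is another matter; at 1.8 kcal/mol the margin is over half of the median's 2.6 kcal/mol: the rule says which way the barrier shifts rather than how far. This step's barrier by the rule is 4.1 kcal/mol plus 2.6 kcal/mol, which is 6.7 kcal/mol; the calculation in the conductor-like model of acetonitrile gives 7.4 kcal/mol; the gap, 0.7 kcal/mol, lies inside the margin; with nothing added the gap would be 3.3 kcal/mol.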